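`COC(=O)C[C@:2]12O[C@H:4]([CH:3]=[CH:7]1)[C:9](C(F)(F)F)=[C:8]2C(F)(F)F>>COC(=O)C[c:2]1o[cH:4][cH:3][cH:7]1.FC(F)(F)[C:9]#[C:8]C(F)(F)F`

`FC(F)(F)[C:9]1=[C:8](C(F)(F)F)[C@@H:2]2O[C@H:4]1[CH:3]=[CH:7]2>>FC(F)(F)[C:9]#[C:8]C(F)(F)F.o1[cH:2][cH:7][cH:3][cH:4]1`

Taken from left to right as drawn, the one reaction is a retro-Diels-Alder loss of an alkyne from a 7-oxanorbornadiene to a furan and so is the other.

The (methoxycarbonyl)methyl member and the hydrogen member start from one frame: a single bicyclic molecule in which an oxygen bridges C2 and C4. Two carbon bridges also link C2 and C4: C7-C3, drawn as a double bond, and C8-C9, also a double bond, with a trifluoromethyl group on each of C8 and C9. The right-hand side of each member holds two separate molecules. One is a furan, its ring made of the oxygen, C2, C7, C3 and C4. The other is the alkyne, with C9 and C8 joined and each still carrying its trifluoromethyl group.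

Two bonds break: C2-C8 and C4-C9 are lost. In the furan as drawn, C7-C3 drops to a single bond, while C2-C7 and C3-C4 rise to double bonds. C9-C8, double on the left, is triple on the right.

The one group that is changed is the group on C2: the (methoxycarbonyl)methyl member has a (methoxycarbonyl)methyl group there, and the hydrogen member has a hydrogen atom. On each side this group stands directly on C2, an atom whose bonds change. On the right-hand side C2 is the furan carbon next to the ring oxygen, so the group ends up on the furan and on neither alkyne carbon.

The same structures, those optimised in the gas phase, are used in both media; neither the kind of energy nor the level changes: each number is an electronic reaction energy at B3LYP-D3(BJ)/def2-SVP; one definition serves both members: right-hand side less left-hand side, taken between the separate, relaxed molecules of the two sides; two reaction energies within 1.0 kcal/mol of each other are too close to call; otherwise the more negative one is named as the lower.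

The (methoxycarbonyl)methyl member has a reaction energy of 25.8 kcal/mol in the gas phase, the hydrogen member one of 23.4 kcal/mol, so that the hydrogen member lies 2.4 kcal/mol lower.

The reaction energies in a conductor-like polarizable continuum model of toluene are 26.3 kcal/mol (the (methoxycarbonyl)methyl member) and 24.1 kcal/mol (the hydrogen member); the difference comes to 2.2 kcal/mol, and the lower value belongs to the hydrogen member.

The hydrogen member's reaction energy less the (methoxycarbonyl)methyl member's equals the energy of an exchange on paper, in which the hydrogen member's reaction runs forwards and the (methoxycarbonyl)methyl member's backwards.

The step from the gas phase to the conductor-like model of toluene changes the reaction energy of the (methoxycarbonyl)methyl member by +0.5 kcal/mol and that of the hydrogen member by +0.7 kcal/mol: the difference goes from -2.4 kcal/mol to -2.2 kcal/mol, a change of 0.2 kcal/mol.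

Within the class (202 counted pairs from 157 reactions), 0.2 kcal/mol is the median size of a difference's change, 0.6 kcal/mol that of a reaction energy's shift; in eight pairs out of ten the change is 0.4 kcal/mol or less; for the 108 pairs that can be ranked in the gas phase, the ranking in the conductor-like model of toluene is the same in 101, reversed in none and too close to call in 7; this pair is part of that count.

For a pair of the class that was not counted, the difference in the conductor-like model of toluene can be put equal to the one in the gas phase, a rule that is off by 0.4 kcal/mol or less eight times out of ten; of the 108 ranked pairs the ranking survives in 101; single reaction energies are shifted at least twice as much, 0.6 kcal/mol against 0.2 kcal/mol in the median; agreement between the two settings is counted; the accuracy of the continuum model is a separate matter.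

This pair's own difference changes by 0.2 kcal/mol between the two settings, within the rule's 0.4 kcal/mol; and the hydrogen member keeps the lower reaction energy from the gas phase to the conductor-like model of toluene.

How often such an estimate holds was counted on some computed cases of the class; for further cases it may hold less often.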